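`c1cc(cc(c1O)OC)[C@H](O)[C@H]1COC[C@@H]1[C@@H](O)c1cc(c(OC[CH:2]=[CH2:1])[c:7]c1)OC`

How far apart are C1 and C7 at the transition state of this step, and how high is its barrier? The step as drawn is `c1cc(cc(c1O)OC)[C@H](O)[C@H]1COC[C@@H]1[C@@H](O)c1cc(c(OC[CH:2]=[CH2:1])[c:7]c1)OC>>c1(OC)c(O)ccc([C@H](O)[C@@H]2[C@@H]([C@H](c3cc(OC)c4OC[CH:2][CH2:1][c:7]4c3)O)COC2)c1`. In kind, the step is a six-membered ring closure by an aryl radical on an allyl group.

The structures give the answer its frame. C7 is the ring carbon drawn as the radical centre, with no hydrogen on it. One ring neighbour of C7 carries the allyl ether oxygen, and the other carries a hydrogen. The methoxy group stands on the next ring carbon beyond the oxygen-bearing one. In the allyl group, C1 is the terminal methylene and C2 the inner carbon, and C2 is bonded to the methylene on the ether oxygen. One bond forms, C1-C7, and no drawn bond breaks. C1-C2 falls to a single bond. In the product, C2 carries the unpaired electron.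

Two questions are open: how long is the forming bond at the saddle point, and how long is the double bond there? The computed saddle point shows a C1-C7 separation of 2.34 Å at the transition state, beside C1-C2 measuring 1.34 Å at the saddle point. The second of these compares with a C1-C2 length of 1.32 Å at the start of the path and C1-C2 at 1.48 Å at the end of the path. The new bond itself stands as C1-C7 at 1.51 Å in the path's last minimum.

How high is the barrier? For the energies, values are gas-phase free energy (1 atm, 298 K, low modes after Grimme), measured from the starting minimum. The energies and coordinates stem from the neural network potential OrbMol v2. The calculation finds a barrier of 6.7 kcal/mol. And where does the product lie? This ring closure has a -37.2 kcal/mol reaction energy between the path's two minima. The path was traced from a single starting conformer. The potential aims to copy ωB97M-V/def2-TZVPD.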